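A methyl group on one alkyne carbon, a pyridine ring on the other, and on the partner a bare methylene end: that is what you read off this drawing, `[CH2:2]=[S+:9][O-:1].C[C:4]#[C:3]c1cccnc1>>C[C:4]1=[C:3](c2cccnc2)[CH2:2][S:9][O:1]1`. As drawn, from left to right, this step is a 1,3-dipolar cycloaddition of a sulfine (a thiocarbonyl oxide) to an alkyne.

What is the sulfine here? It is `[CH2:2]=[S+:9][O-:1]`, three atoms in a row: C2, S9 and O1. C2 is the methylene carbon and carries two hydrogens. S9 stands in the middle with a positive formal charge, and O1 stands at the end with a negative one. C2-S9 is drawn as a double bond.

And the alkyne? It is `C[C:4]#[C:3]c1cccnc1`, with C3 and C4 joined by a triple bond. C4 bears the methyl group. C3 bears the pyridine ring, attached through a ring carbon two bonds away from the ring nitrogen. That nitrogen is not one of the reacting atoms.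

Which bonds change? Two bonds form: C2-C3 joins the methylene carbon to the carbon that bears the pyridine ring, and O1-C4 joins the oxygen to the carbon that bears the methyl group. C2-S9 drops to a single bond. C3-C4 drops to a double bond. At the saddle point, the reacting atoms form a ring of five atoms.

What is new in the product, `C[C:4]1=[C:3](c2cccnc2)[CH2:2][S:9][O:1]1`? It has a neutral ring of five atoms, in which S9 carries no formal charge. C3 keeps the pyridine ring and now also bears C2, while C4 keeps the methyl group and now also bears O1.

Counted from the complex of the two partners: electronic energies, gas phase, geometries from B3LYP-D3(BJ)/def2-SVP throughout. 21.5 kcal/mol at B3LYP-D3(BJ)/def2-SVP, 26.0 kcal/mol at B3LYP-D3(BJ)/def2-TZVP: this step's barrier moves by +4.5 kcal/mol between the two. For that change the class's median is +4.8 kcal/mol over 40 steps computed alike; eight of ten lie between +3.3 kcal/mol and +5.7 kcal/mol; this step lies inside that span. In eight of ten or more of these steps the class's median, added to the barrier at B3LYP-D3(BJ)/def2-SVP, gave the barrier at B3LYP-D3(BJ)/def2-TZVP to within 1.5 kcal/mol: on a next step of the class computed alike allow for that much. On this step itself 21.5 kcal/mol with the median added gives 26.3 kcal/mol, 0.3 kcal/mol from the 26.0 kcal/mol at B3LYP-D3(BJ)/def2-TZVP: within that allowance.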